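A: The forecaster could see the structures, the bonds that change, the level and the medium; it saw no number of the calculation. The reaction as drawn is `N(C)(S(=O)(C)=O)c1c2CCC[C@@H](C3NCCN=3)c2cc[c:1]1[O-:2].c1cc(ccc1F)[CH2:6][Br:3]>>c1cc(ccc1[CH2:6][O:2][c:1]1c(N(C)S(=O)(=O)C)c2c(cc1)[C@@H](CCC2)C1=NCCN1)F.[Br-:3]`.

B: What can be read off that drawing?

A: The substrate bears O2 on ring carbon C1, with a formal negative charge on O2. The fluorobenzyl bromide has C6 as its methylene carbon, joined to Br3 and to the fluorinated ring. O2-C6 forms and C6-Br3 breaks.

A: In kind, the step is a displacement of halide from an alkyl halide by an aryloxide.

B: How did the forecaster judge the oxygen?

A: The forecaster reasoned that the charge on O2 would spread into the ring. It expected the nitrogen with the methanesulfonyl group to pull density away further, and it judged O2 a moderate nucleophile.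

B: And the other partner?

A: It expected the ring to stabilize C6 at the transition state, and it thought bromide an excellent leaving group. It also expected the two partners to lie bound together in the reactants. That binding should be lost at the saddle point. A real barrier should remain. The forecaster concluded that this barrier should exceed that of a hard alkoxide.

B: What about the lengths of the two bonds?

A: The forecaster reasoned that a benzylic carbon would have a loose transition state. It expected a weakly basic O2 to be only partly bonded to C6 there. It also expected C6-Br3 to be stretched beyond its length in the reactant.

B: Now the calculation. What stands behind its numbers?

A: Behind both energies and geometries stands a neural network potential named OrbMol v2. The scale is gas-phase electronic energy, from the partners' complex, save where noted.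

B: How large is the barrier?

A: The computation finds a barrier of 15.7 kcal/mol. The blind guess of 12.0 kcal/mol for the barrier proved 3.7 kcal/mol too low. The path began from a single initial conformer.

B: What does the saddle point look like?

A: GFN2-xTB yielded the Wiberg bond orders and the charges. Its geometry has O2-C6-Br3 at 167° at the saddle point. The two reacting bonds carry a bond order of 0.31 for O2-C6 at the saddle and a bond order of 0.49 for C6-Br3.

B: And the bond from O2 into the ring?

A: That one stands at a bond order of 1.30 for C1-O2.

B: Where does the charge go?

A: The substrate has given up charge at the saddle point, and the fluorobenzyl bromide has taken up charge at the transition state.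

B: Give me the lengths, beginning with the bond to bromine.

A: The computed structures have C6-Br3 at 1.97 Å at the reactant end of the path, and the saddle point has C6-Br3 of length 2.45 Å in the transition state. The forecast of 2.35 Å for C6-Br3 proved 0.10 Å too short.

B: Then O2-C6?

A: The product has O2-C6 measuring 1.43 Å at the product end of the path, and the saddle point has an O2-C6 distance of 2.07 Å in the transition state. The guess of 2.05 Å for O2-C6 came out 0.02 Å too short. The potential stands in for ωB97M-V with def2-TZVPD.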